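Bonds to make in `O=[C:3]=[CH2:6].CS[C:2]#[C:9]C>>CS[C:2]1=[C:9](C)[CH2:6][C:3]1=O`: C6-C9 and C3-C2. Bonds that lose order: C6-C3 drops to a single bond, and C2-C9, triple in the alkyne, is double in the product. The step drawn here, read from left to right, is a [2+2] cycloaddition of a ketene with an alkyne to a cyclobutenone. The ketene `[CH2:6]=[C:3]=O` has C3 double-bonded to oxygen as well as to C6, and C6 is a methylene end with two hydrogens. The alkyne `C[C:9]#[C:2]SC` is unsymmetrical: C2 bears a methylthio group through sulfur, C9 a methyl group. In the product `CS[C:2]1=[C:9](C)[CH2:6][C:3]1=O` the new ring has four carbons, C3, C2, C9 and C6: C3 is a ring carbonyl carbon between C2 and C6, and C6 is a ring methylene between C3 and C9. Geometries from B3LYP-D3(BJ)/def2-SVP; on them electronic energies in the gas phase, barriers from the separated molecules. This step's barrier is 19.1 kcal/mol at B3LYP-D3(BJ)/def2-SVP and 22.1 kcal/mol at B3LYP-D3(BJ)/def2-TZVP: it moves by +3.0 kcal/mol. The class's own record, 73 steps computed alike: a median move of +2.9 kcal/mol, eight of ten from +2.0 kcal/mol to +3.7 kcal/mol: this step lies inside that span. An estimate for a next step of the class computed alike: its barrier at B3LYP-D3(BJ)/def2-SVP and the class's median on top, 0.9 kcal/mol either way, for the barrier at B3LYP-D3(BJ)/def2-TZVP; eight of ten or more of the counted steps bear that out. Taken as it is, this step's barrier at B3LYP-D3(BJ)/def2-SVP misses the one at B3LYP-D3(BJ)/def2-TZVP by 3.0 kcal/mol; adding the median gives 22.0 kcal/mol and leaves 0.1 kcal/mol: within the allowance. The 73 steps counted include this step.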